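`Fc1ccccc1[C:6]([C@@H](c1ccccc1)c1ccccn1)=[O:3].[RuH2:1]<-1<-2(<-[C-]#[O+])<-[P](C(C)C)(C(C)C)CC[NH:5]1CC[P]2(C(C)C)C(C)C`

You asked what happens to this ketone, and we start with the ketone itself. Its carbonyl carbon C6 is bonded to O3, to an ortho-fluorophenyl ring, and to a stereocentre carrying a phenyl ring and a pyridyl ring, and the drawing bonds none of its atoms to the metal. Here it is, with the ruthenium pincer hydride as its partner: `Fc1ccccc1[C:6]([C@@H](c1ccccc1)c1ccccn1)=[O:3].[RuH2:1]<-1<-2(<-[C-]#[O+])<-[P](C(C)C)(C(C)C)CC[NH:5]1CC[P]2(C(C)C)C(C)C>>Fc1ccccc1[C@@H:6]([C@@H](c1ccccc1)c1ccccn1)[O-:3].[RuH+:1]<-1<-2(<-[C-]#[O+])<-[P](CC[NH:5]2CC[P]1(C(C)C)C(C)C)(C(C)C)C(C)C`. Behind the energies and structures stands OrbMol v2, a neural network potential. Now read the metal. The ligands on Ru1 at the start include carbon monoxide and an amine pincer with two diisopropylphosphino arms, and Ru1 also carries H1 and one further hydride, while N5 is bonded to Ru1 and carries H5. What happens here is a hydride transfer from ruthenium to a carbonyl carbon, which gives an ion pair. In the drawn finish, C6 holds the former H1 and has become a stereocentre, O3 carries the negative charge, and the metal carries the positive one. As the drawing has it, C6-H1 forms while Ru1-H1 breaks.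

The drawing leaves some questions open. Are the partners apart when the step begins? The two drawn molecules make up a single complex at the start. Does H1 part from the metal entirely? The drawing omits it, but at the end H1 is still held by Ru1 as well. What becomes of the hydrogen on nitrogen? H5 stays on N5, and at the end it holds O3 in an ion pair, and its own move was not followed. What shape can we quote at the outset and at the finish? No bond lengths are given for the start and the end, as too few were checked.

Follow H1 first. Ru1-H1 comes to 1.78 Å at the top, and at the top C6-H1 measures 1.66 Å. At the top the angle Ru1-H1-C6 comes to 150°. Now turn to the carbonyl and the amine hydrogen. O3-C6 is 1.25 Å at the top, and O3···H5 is 2.34 Å at the top. N5-H5 is 1.02 Å at the top, and at the top the angle N5-H5-O3 comes to 140°. The pincer nitrogen stays on the metal throughout the drawing. Ru1-N5 is 2.18 Å at the top. OrbMol v2 aims to copy ωB97M-V/def2-TZVPD; a small network taught at this level on similar steps corrected its electronic energies. Now for the energies. Numbers mean gas-phase electronic energy, measured from the starting minimum. The path climbs to a saddle point 5.1 kcal/mol above the start. The start is one located arrangement of the partners, in one conformer, which need not be the lowest. The end lies 1.7 kcal/mol below the start, which leaves 6.8 kcal/mol for the reverse step. Zero-point energy is missing from the electronic energies, and a hydrogen moves in this step.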